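`[N-:4]=[N+:1]=[O:8].CC[C:5]1=[CH:7]CCCC1>>CC[C@:5]12CCCC[C@H:7]1[O:8][N:1]=[N:4]2`

`[N-:4]=[N+:1]=[O:8].CCOC(=O)[C:5]1=[CH:7]CCCC1>>CCOC(=O)[C@:5]12CCCC[C@H:7]1[O:8][N:1]=[N:4]2`

The two reactions shown share their class: either one, taken from left to right as drawn, is a 1,3-dipolar cycloaddition of nitrous oxide to an alkene.

The ethyl member and the ethoxycarbonyl member differ in one group, the one on C5: an ethyl group in the ethyl member, an ethoxycarbonyl group in the ethoxycarbonyl member. On the left-hand side of each reaction stand two separate molecules: nitrous oxide and a cyclohexene ring that carries this group. The nitrous oxide is a chain of three atoms, N4, N1 and O8, with N1 in the middle, drawn with a positive formal charge on N1 and a negative one on N4. In the ring, C5 and C7 are the two alkene carbons. The right-hand side of each reaction is one molecule. It has two bonds that the left-hand side lacks: O8-C7 and N4-C5. C7-C5 drops to a single bond, and O8-N1 drops to a single bond. The formal charges are gone. C5, C7, O8, N1 and N4 make up a new five-membered ring, which shares C7-C5 with the six-membered carbon ring. On both sides the changed group sits directly on C5, an atom whose bonds change: on the left-hand side C5 is an alkene carbon, and on the right-hand side it is a ring-fusion carbon bonded to N4.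

For both members the reaction energy is taken between the separate, relaxed molecules of the two sides, right-hand side less left-hand side; the same structures, those optimised in the gas phase, are used in both media; the four reaction energies are electronic energies, computed at B3LYP-D3(BJ)/def2-SVP; lower means further towards the negative; at 1.0 kcal/mol or less apart, two reaction energies are too close to call.

In the gas phase the reaction energy of the ethyl member is -8.5 kcal/mol and that of the ethoxycarbonyl member -2.5 kcal/mol; the difference comes to 6.0 kcal/mol, and the lower value belongs to the ethyl member.

In a conductor-like polarizable continuum model of acetonitrile, -11.0 kcal/mol is computed as the reaction energy of the ethyl member, -3.9 kcal/mol as that of the ethoxycarbonyl member: a difference of 7.1 kcal/mol, and the ethyl member lies lower.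

The difference, the ethoxycarbonyl member's reaction energy less the ethyl member's, is itself a reaction energy: that of a formal exchange, the ethoxycarbonyl member's reaction run forwards and the ethyl member's run backwards.

The step from the gas phase to the conductor-like model of acetonitrile changes the reaction energy of the ethyl member by -2.5 kcal/mol and that of the ethoxycarbonyl member by -1.4 kcal/mol; that takes the difference from +6.0 kcal/mol to +7.1 kcal/mol: a change of 1.1 kcal/mol.

The count for this class covers 242 pairs built from 211 reactions: by size, reaction energies shift by 1.8 kcal/mol in the median and differences change by 0.6 kcal/mol; eight in ten differences change by no more than 1.3 kcal/mol; for the 177 pairs that can be ranked in the gas phase, the ranking in the conductor-like model of acetonitrile is the same in 161, reversed in 1 and too close to call in 15; the pairs counted for the class include this pair.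

If a further pair from the class is to be judged, estimate the difference in the conductor-like model of acetonitrile by the one in the gas phase; eight times out of ten the two lie within 1.3 kcal/mol; the lower member stays the lower in 161 of 177 pairs that can be ranked; for a single reaction energy the median shift is 1.8 kcal/mol: at least twice a difference's 0.6 kcal/mol; the accuracy of the continuum model is not what these counts test.

The rule, applied to this pair, misses by 1.1 kcal/mol, within the 1.3 kcal/mol allowed; in the gas phase as in the conductor-like model of acetonitrile, the lower reaction energy belongs to the ethyl member.

How often such an estimate holds was counted on some computed cases of the class; for further cases it may hold less often.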